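Look at this reaction with me: `CC[N:9]=[N+:7]=[N-:3].Fc1ccccc1[C:5]#[CH:8]>>CC[n:9]1[n:7][n:3][cH:8][c:5]1-c1ccccc1F`. Seeing these two molecules, the forecaster thought that no strong polarization would drive their meeting. As drawn, from left to right, this step is a 1,3-dipolar cycloaddition of an azide to an alkyne. Partner A is `CC[N:9]=[N+:7]=[N-:3]`, which bears N3, N7 and N9, and partner B is `[CH:8]#[C:5]c1ccccc1F`, which bears C5 and C8.

Read the drawing with me before we go on. What is bonded to what? N9 carries the ethyl group and stands at one end of the chain of three nitrogens, and N3 stands at the other end with nothing attached. C5 carries the fluorophenyl ring, and C8 carries only a hydrogen. Two bonds form as drawn, N9-C5 and N3-C8, and the product is a ring of five atoms. The ethyl group and the fluorophenyl ring end up on neighbouring ring atoms.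

What would you expect from that alone, with no computer at hand? Start with the barrier. The forecaster reasoned that the azide would be a poor nucleophile and that the alkyne would be unactivated apart from a weak pull of the aryl group. It expected the main cost to lie in bending the two linear units toward each other. It also expected a loss of conjugation between the alkyne and the ring, on the mistaken idea that C5 would pyramidalize, whereas this alkyne carbon bends from linear toward trigonal planar. The forecaster judged these costs to set the height of the barrier.

And the bonds? The forecaster reasoned that N3 would be the more reactive end of the azide and that C8 would be the less hindered carbon, so N3-C8 should be the shorter forming bond. N9-C5 would join two substituted atoms, and it should stay a bit longer. Where on the path would the saddle point stand? The forecaster pictured both forming bonds still remote from their ring lengths and both partners still mildly distorted. It concluded that the transition state would be central, midway along the path.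

Now turn to the calculation. It locates a saddle point with a single imaginary frequency of 447i cm-1, and along the path the bonds change in one stage. How long are the forming bonds there? The optimised structure has an N9-C5 distance of 2.24 Å at the transition state. The forecast of 2.31 Å for N9-C5 was 0.07 Å too long, which counts as a hit. Turning to the second bond, you read an N3-C8 distance of 2.12 Å. The forecast of 2.17 Å for N3-C8 was 0.05 Å too long, which counts as a hit. In the finished ring you meet an N9-C5 distance of 1.37 Å at the product end of the path and an N3-C8 distance of 1.36 Å. Watch the vibration at the saddle point next: N9-C5 makes up 36% of the stretching of the two forming bonds in the imaginary mode, and N3-C8 makes up 64% of the stretching of the two forming bonds in the imaginary mode.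

Now to the energy. Unless something else is named, barriers are counted from the separated molecules and given in electronic energy, in the gas phase, at ωB97M-V/def2-TZVP//B3LYP-D3(BJ)/def2-SVP. How high is the climb, and what does the method do to it? Keeping the structures of the saddle point and of the minima on both sides as B3LYP-D3(BJ)/def2-SVP gave them, the barrier in electronic energy above the separated molecules in the gas phase is 11.9 kcal/mol at B3LYP-D3(BJ)/def2-SVP, 11.7 kcal/mol at PBE0-D3(BJ)/def2-SVP, 15.6 kcal/mol at PBE0-D3(BJ)/def2-TZVP, 20.3 kcal/mol at ωB97X-D/def2-TZVP and 18.2 kcal/mol at ωB97M-V/def2-TZVP. The blind forecast of 26.5 kcal/mol for the barrier in electronic energy above the separated molecules at ωB97M-V/def2-TZVP//B3LYP-D3(BJ)/def2-SVP in the gas phase was 8.3 kcal/mol too high. And the other side of the saddle point? Here stands a reaction energy of -75.5 kcal/mol between the separate, relaxed molecules of the two sides, in electronic energy at ωB97M-V/def2-TZVP//B3LYP-D3(BJ)/def2-SVP in the gas phase.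

Where does the cost of reaching the saddle point lie? The azide carries an electronic distortion energy of partner A of 19.0 kcal/mol at B3LYP-D3(BJ)/def2-SVP in the gas phase. The alkyne carries an electronic distortion energy of partner B of 7.9 kcal/mol at B3LYP-D3(BJ)/def2-SVP in the gas phase. Against these stands an electronic interaction energy of -15.1 kcal/mol between the two distorted partners at the transition state at B3LYP-D3(BJ)/def2-SVP in the gas phase.

One question remains: where on the path does the saddle point stand? Charges are IAO charges and bond orders are Wiberg bond orders in the IAO basis, at B3LYP-D3(BJ)/def2-SVP. The structure has N9-C5 with a bond order of 0.24 at the transition state and N3-C8 with a bond order of 0.33. Inside the partners you see N9-N7 with a bond order of 1.48, N7-N3 with a bond order of 2.09 and C5-C8 with a bond order of 2.50. N9-C5 has covered 19% of the way to its product bond order, and N3-C8 has covered 24% of the way to its product bond order. On average the two forming bonds stand at 22% of their change in bond order. The pair of forming bonds shows a synchronicity of 0.89 at the transition state. The blind forecast that the transition state would be central does not hold: the transition state is early.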